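The drawing gives the groups on and next to the reacting atoms: `COC(=O)[C:1]1=[C:9](c2ccoc2)[N:10](C)[C:4](=[O:7])[C:5]1=[O:6]>>COC(=O)[C:1](/[C:9](c1ccoc1)=[N:10]/C)=[C:5]=[O:6].[C-:4]#[O+:7]`. The step drawn here, read from left to right, is a loss of carbon monoxide from a pyrrole-2,3-dione to an imidoylketene. The reactant is built on one five-membered ring of four carbons and one nitrogen. N10 carries a methyl group and is bonded within the ring to C9 and C4. C9 carries a furan ring, attached through a furan carbon that has no bond to the furan oxygen, and stands in a double bond to C1. C1 carries a methyl ester group, attached through the ester's carbonyl carbon. C4 and C5 are neighbouring carbonyl carbons, C4 bearing O7 and C5 bearing O6; C4 lies between N10 and C5, and C5 lies between C4 and C1. The product side has two molecules: the imidoylketene `C/[N:10]=[C:9](/[C:1](=[C:5]=[O:6])C(=O)OC)c1ccoc1`, an open chain, and carbon monoxide `[C-:4]#[O+:7]`, drawn with a formal negative charge on C4 and a formal positive charge on O7. Two bonds break, N10-C4 and C4-C5, and these are the two ring bonds at C4. No bond joins a new pair of atoms. N10-C9 rises to a double bond, which gives N10 an imine nitrogen's bonding to C9 and its methyl group. C1-C9 drops to a single bond. C5-C1 rises to a double bond, and C5 stands in the product between two cumulated double bonds, one to C1 and one to O6. C4-O7 rises to a triple bond. Both levels are run on one set of geometries, from B3LYP-D3(BJ)/def2-SVP; by reaction energy is meant the difference between the separate, relaxed molecules of the two sides; the energies are electronic, in the gas phase. This step's reaction energy is 42.8 kcal/mol at B3LYP-D3(BJ)/def2-SVP and 30.9 kcal/mol at ωB97M-V/def2-TZVP: a shift of -11.9 kcal/mol. For this class (226 counted steps), the shift has a median of -10.5 kcal/mol, eight of ten from -11.2 kcal/mol to -9.6 kcal/mol; among those counted, this step lies under that span. For a further step of this class, take 10.5 kcal/mol off its reaction energy at B3LYP-D3(BJ)/def2-SVP to estimate the one at ωB97M-V/def2-TZVP, usually to within 0.9 kcal/mol, that span's farthest reach from its median; that margin is on the change of level alone. On this step: 42.8 kcal/mol less 10.5 kcal/mol gives 32.3 kcal/mol; the calculation at ωB97M-V/def2-TZVP has 30.9 kcal/mol; the difference, 1.4 kcal/mol, is outside the margin.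

How often such an estimate holds was counted on some computed cases of the class; for further cases it may hold less often.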